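Bonds to make and break in `O=[C:5]1[CH:4]=[C:6](C(F)(F)F)[C@H:2]1Br>>O=[C:5]=[CH:4]/[C:6](C(F)(F)F)=[CH:2]\Br`: C5-C2 has to break, and no bond has to be made between atoms that start apart. The left side is a four-membered ring of C5, C4, C6 and C2, with the carbonyl oxygen on C5, the trifluoromethyl group on C6 and bromine on C2. In the same step C5-C4 rises to a double bond, C6-C2 rises to a double bond and C4-C6 drops to a single bond. C5 then carries two double bonds, one to oxygen and one to C4. As drawn, from left to right, this step is an electrocyclic ring opening of a cyclobutenone to a vinylketene.

Note for later: the saddle point and the minima on both sides were optimised at B3LYP-D3(BJ)/def2-SVP in the gas phase, and every other level here is a single point on those structures. How high is the barrier for this step? What number does each other level put on the same saddle point? What reaction energy comes with each level? And how far from the level of the structures does each barrier sit?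

Barriers are counted from the reactant at its lowest located minimum; unless something else is named they are given in electronic energy, in the gas phase, at B3LYP-D3(BJ)/def2-SVP. Breaking C5-C2 costs a barrier of 30.9 kcal/mol in electronic energy above the reactant at its lowest located minimum at B3LYP-D3(BJ)/def2-SVP in the gas phase. The next single point has a barrier of 32.1 kcal/mol in electronic energy above the reactant at its lowest located minimum at B3LYP/6-31G(d)//B3LYP-D3(BJ)/def2-SVP in the gas phase. Then comes a pair, one functional on two basis sets, and it starts with a barrier of 34.9 kcal/mol in electronic energy above the reactant at its lowest located minimum at M06-2X/6-31G(d)//B3LYP-D3(BJ)/def2-SVP in the gas phase. Its second member has a barrier of 33.2 kcal/mol in electronic energy above the reactant at its lowest located minimum at M06-2X/def2-TZVP//B3LYP-D3(BJ)/def2-SVP in the gas phase. Two single points remain. One of them carries a barrier of 33.9 kcal/mol in electronic energy above the reactant at its lowest located minimum at PBE0-D3(BJ)/def2-SVP//B3LYP-D3(BJ)/def2-SVP in the gas phase. The other carries a barrier of 36.0 kcal/mol in electronic energy above the reactant at its lowest located minimum at ωB97X-D/def2-SVP//B3LYP-D3(BJ)/def2-SVP in the gas phase.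

Now the reaction energies, levels in the same order. The step shows a -8.7 kcal/mol reaction energy in electronic energy between the separate, relaxed molecules of the two sides at B3LYP-D3(BJ)/def2-SVP in the gas phase. Next comes a -6.2 kcal/mol reaction energy in electronic energy between the separate, relaxed molecules of the two sides at B3LYP/6-31G(d)//B3LYP-D3(BJ)/def2-SVP in the gas phase. The pair has a -6.1 kcal/mol reaction energy in electronic energy between the separate, relaxed molecules of the two sides at M06-2X/6-31G(d)//B3LYP-D3(BJ)/def2-SVP in the gas phase, and then a -9.2 kcal/mol reaction energy in electronic energy between the separate, relaxed molecules of the two sides at M06-2X/def2-TZVP//B3LYP-D3(BJ)/def2-SVP in the gas phase. The remaining two entries are a -4.6 kcal/mol reaction energy in electronic energy between the separate, relaxed molecules of the two sides at PBE0-D3(BJ)/def2-SVP//B3LYP-D3(BJ)/def2-SVP in the gas phase and a -3.8 kcal/mol reaction energy in electronic energy between the separate, relaxed molecules of the two sides at ωB97X-D/def2-SVP//B3LYP-D3(BJ)/def2-SVP in the gas phase.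

Now each barrier against the level that found the structures, once again in the same order. Beginning with the nearest name, in electronic energy in the gas phase, the change from B3LYP-D3(BJ)/def2-SVP to B3LYP/6-31G(d)//B3LYP-D3(BJ)/def2-SVP raises the barrier, counted from the reactant at its lowest located minimum, by 1.2 kcal/mol. For the opening member of the pair, in electronic energy in the gas phase, the change from B3LYP-D3(BJ)/def2-SVP to M06-2X/6-31G(d)//B3LYP-D3(BJ)/def2-SVP raises the barrier, counted from the reactant at its lowest located minimum, by 4.0 kcal/mol. For its partner, in electronic energy in the gas phase, the change from B3LYP-D3(BJ)/def2-SVP to M06-2X/def2-TZVP//B3LYP-D3(BJ)/def2-SVP raises the barrier, counted from the reactant at its lowest located minimum, by 2.3 kcal/mol. Then, in electronic energy in the gas phase, the change from B3LYP-D3(BJ)/def2-SVP to PBE0-D3(BJ)/def2-SVP//B3LYP-D3(BJ)/def2-SVP raises the barrier, counted from the reactant at its lowest located minimum, by 2.9 kcal/mol. And for the closing single point, in electronic energy in the gas phase, the change from B3LYP-D3(BJ)/def2-SVP to ωB97X-D/def2-SVP//B3LYP-D3(BJ)/def2-SVP raises the barrier, counted from the reactant at its lowest located minimum, by 5.0 kcal/mol.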